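In `C[c:2]1[n:7][n:8][cH:6][n:11][n:1]1.CS[C:10](C)=[CH2:4]>>CS[C@:10]1(C)[C@@H:6]2[N:8]=[N:7][C@@:2](C)([N:1]=[N:11]2)[CH2:4]1` two bonds have to be made, C2-C4 and C6-C10, and no bond has to be broken outright. Everything else is a change of bond order. Start with the ring. `C[c:2]1[n:7][n:8][cH:6][n:11][n:1]1` is a six-membered ring of four nitrogens and two carbons, drawn with its atoms in the order C2, N7, N8, C6, N11, N1. C2 carries a methyl group and C6 carries a hydrogen. The two carbons stand opposite each other across the ring, with a pair of nitrogens on each side: N7 and N8 on one, N1 and N11 on the other. The partner `[CH2:4]=[C:10](C)SC` brings one carbon-carbon double bond, C4-C10. C4 is a methylene end. C10 carries a methyl group and a methylthio group. The labels pair the ends up: the methylene end C4 goes to the methyl-bearing C2, and C10 goes to the hydrogen-bearing C6. What the drawing describes is a cycloaddition of the double bond across C2 and C6 of the ring.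

Now the bonds around the new ones. C4-C10 drops to a single bond. C2-N1, C2-N7, N11-C6 and N8-C6, the four ring bonds at the two carbons, each drop to a single bond. N1-N11 rises to a double bond, and so does N7-N8. C2 ends up with four single bonds, to its methyl carbon, N1, N7 and C4. C6 ends up with four single bonds too, to its hydrogen, N8, N11 and C10. The product `CS[C@@:10]1(C)[CH2:4][C@:2]2(C)[N:1]=[N:11][C@H:6]1[N:8]=[N:7]2` is a bicycle with C2 and C6 as bridgeheads, joined by three two-atom bridges: N7-N8, N1-N11 and C4-C10.

How high is the pass to this bicycle?

No structure was relaxed in a solvent: each number there rests on single points at the gas-phase geometries and is set against the gas phase; energies are electronic, at B3LYP-D3(BJ)/def2-SVP, the barrier counted from the complex of the two partners; 0.5 kcal/mol or less counts as about the same. The calculation gives the step a barrier of 20.2 kcal/mol in the gas phase. In acetonitrile the conductor-like model lowers the barrier by 2.7 kcal/mol and SMD lowers it by 2.0 kcal/mol. In toluene the conductor-like model lowers the barrier by 1.4 kcal/mol and SMD leaves it unchanged to the tenth of a kcal/mol: the second counts as about the same as in the gas phase. Acetonitrile leaves the barrier 1.3 kcal/mol below where toluene leaves it, both in the conductor-like model. By charge is meant the IAO charge. The labelled atoms are C2, N7, N8, C6, N11 and N1 of the tetrazine ring and C4 and C10 of the alkene, and at them C2-C4 and C6-C10 form, C4-C10, C2-N1, C2-N7, N11-C6 and N8-C6 drop to single bonds, and N1-N11 and N7-N8 rise to double bonds. At the transition state the labelled atoms bear 0.11 e less charge, signs aside, than at the reactant end of the path. In every 100 steps computed alike whose labelled atoms bear over 0.10 e less charge, signs aside, at the transition state, acetonitrile in the conductor-like model lowers the barrier in 31, raises it in 32 and leaves it about the same in 37: this step belongs to the 31 with the lower barrier; in SMD acetonitrile lowers this step's barrier.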